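Notes to self, reading the drawing before anything else: `C[N+:3](C)([C@@H:7](c1ccoc1)[CH:4]=[CH2:5])[O-:9]>>C[N:3](C)[O:9][CH2:5]/[CH:4]=[CH:7]\c1ccoc1`. As drawn, from left to right, this step is a [2,3]-Meisenheimer rearrangement of an allylic amine oxide. N3 carries two methyl groups and O9, with a formal plus charge on N3 and a formal minus charge on O9. Its remaining substituent is C7, a stereocentre bearing one hydrogen and a furan ring; the ring is bonded through a ring carbon that has no bond to the ring oxygen. C7 is also bonded to C4, and C4 is joined by a double bond to the terminal methylene carbon C5. The reactant is a tertiary amine oxide with an allyl unit made of C7, C4 and C5. The product is an allyl ether of a hydroxylamine. C5-O9 forms, and C7-N3 breaks. C4-C7 rises to a double bond, and C5-C4 drops to a single bond. N3 and O9 are both neutral as drawn in the product. The new alkene is drawn cis, with C5 and the furan ring on the same side, and the stereocentre at C7 is lost. The barriers told here are electronic energies, all at B3LYP-D3(BJ)/def2-SVP; the zero of every barrier is the reactant at its lowest located minimum; nothing was optimised in a solvent model: the gas-phase geometries are kept, and the energy in such a model is computed on them as they are. In the gas phase this step's barrier is 10.5 kcal/mol; in a conductor-like polarizable continuum model of toluene it is 12.0 kcal/mol; that makes a shift of +1.5 kcal/mol. Across the 91 steps counted in this class, the median shift of the barrier is +2.4 kcal/mol; eight of ten lie between +1.1 kcal/mol and +3.1 kcal/mol; this step belongs to those counted and lies within that span. As for a further step of this class, the barrier in the gas phase plus 2.4 kcal/mol serves as the estimate of the one in the conductor-like model of toluene; the margin that goes with the estimate is 1.3 kcal/mol (so far does the span reach from its median); what the margin covers is the shift's spread among the counted steps, not a model's error; at 1.3 kcal/mol the margin is over half of the median's 2.4 kcal/mol: the rule says which way the barrier shifts rather than how far. Worked through for this step, 10.5 kcal/mol plus 2.4 kcal/mol equals 12.9 kcal/mol; the barrier computed in the conductor-like model of toluene is 12.0 kcal/mol, a distance of 0.9 kcal/mol, inside the margin; without the 2.4 kcal/mol of the rule the gap is 1.5 kcal/mol. On the same geometries the more reliable ωB97M-V/def2-TZVP gives this step a gas-phase barrier of 23.4 kcal/mol.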